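Two fluorines sit on the carbene carbon and an aryl ring sits on each alkyne carbon in the reaction as drawn: `[F:4][C:2][F:3].N#Cc1cccc([C:5]#[C:9]c2ccccc2)c1>>N#Cc1cccc([C:5]2=[C:9](c3ccccc3)[C@@:2]2([F:4])[F:3])c1`. The step drawn here, read from left to right, is an addition of a singlet carbene to an alkyne (a cyclopropene forms).

Reading this as a synthetic chemist, I start with the two molecules on the left. The carbene `[F:4][C:2][F:3]` is difluorocarbene: C2 carries F3 and F4 and nothing else, which makes two bonds in all, with no formal charge. The alkyne `N#Cc1cccc([C:5]#[C:9]c2ccccc2)c1` has two different ends. C5 bears a phenyl ring with a cyano group in the meta position relative to the alkyne. C9 bears a plain phenyl ring. Neither alkyne carbon carries a hydrogen. This molecule holds two triple bonds, C5-C9 and the one in the cyano group, and the drawing touches C5-C9 alone.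

Now the changes. Two bonds form, C2-C5 and C2-C9, and C5-C9 drops to a double bond. The two ends of the alkyne differ, yet C2 ends up joined to each of them, so the drawing leaves no choice of end for the carbene to make. The cyano group and both aryl rings come through as drawn.

What is new in the cyclopropene `N#Cc1cccc([C:5]2=[C:9](c3ccccc3)[C:2]2([F:4])[F:3])c1` is a three-membered all-carbon ring made of C2, C5 and C9, with its double bond between C5 and C9. C2 now has four single bonds, two to ring carbons and two to fluorine, and each alkene carbon of the ring bears its aryl group.

The geometries come from B3LYP-D3(BJ)/def2-SVP; the barriers, electronic energies in the gas phase, count from the complex of the two partners. From the separated molecules this step's barrier at B3LYP-D3(BJ)/def2-SVP reads 0.6 kcal/mol; they first bind to a complex 5.0 kcal/mol below them, and from that complex the barriers here are counted. Keep basis-set superposition in mind: with a double-zeta basis, partners that sit close use each other's basis functions, so the complex and the saddle point both come out a few kcal/mol too low relative to the separated molecules. Between B3LYP-D3(BJ)/def2-SVP and B3LYP-D3(BJ)/def2-TZVP this step's barrier moves by 0.0 kcal/mol: from 5.6 kcal/mol to 5.6 kcal/mol. Over 111 steps of the class, computed alike, that change has a median of +0.6 kcal/mol; its middle eight tenths run from 0.0 kcal/mol to +1.1 kcal/mol: this step lies at the lower edge of that span. A next step of this class computed alike: its barrier at B3LYP-D3(BJ)/def2-SVP plus the class's median, give or take 0.6 kcal/mol, is what to expect at B3LYP-D3(BJ)/def2-TZVP: it held in eight of ten or more of these steps. On this step itself 5.6 kcal/mol with the median added gives 6.2 kcal/mol, 0.6 kcal/mol from the 5.6 kcal/mol at B3LYP-D3(BJ)/def2-TZVP: within that allowance; with nothing added the two barriers lie 0.0 kcal/mol apart; this step is itself among the 111 steps counted.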